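Notes to self on this one. The forecaster saw the structures, the bonds that change, the level and the medium, and it saw no number from the calculation. The step as drawn: `C1c2c(cccc2)CN1C(=O)c1cc(C(C)(C)C)[c:8]([O-:1])cc1.[CH2:7](C=C)[Br:4]>>C1c2ccccc2CN1C(c1cc([c:8](cc1)[O:1][CH2:7]C=C)C(C)(C)C)=O.[Br-:4]`. The change drawn is an SN2 attack on an alkyl halide by an aryloxide.

Reading the drawing: in the substrate, O1 carries the negative charge and is bonded to the ring carbon C8. A tert-butyl group stands on the ring carbon next to C8, and the amide group stands on the ring carbon para to C8. In the allyl bromide, Br4 is bonded to C7, the methylene carbon next to the vinyl group. O1-C7 forms and C7-Br4 breaks.

The forecaster reasoned that the charge on O1 would be spread into the ring. It expected the para amide group to draw off some further density, which would leave O1 only a moderately strong nucleophile. The forecaster thought that this should raise the barrier. The forecaster judged that the tert-butyl group would cost only a small penalty, since O1 could approach with that group turned away. The vinyl group next to C7 should help the electrophile, the forecaster argued. Bromide should also be an excellent leaving group. The forecaster reasoned that the step should be clearly exothermic, because bromide would be a much weaker base than the oxygen anion. It expected a somewhat early transition state from that. The forecaster expected C7-Br4 to be stretched at the saddle point. It expected O1-C7 to be long there compared with the finished bond.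

Now the calculation. Both energies and geometries were obtained with a neural network potential, OrbMol v2. Barriers count from the two partners' complex, as gas-phase free energy (1 atm, 298 K, low modes treated after Grimme), where nothing else is named.

For the height of the step, the calculation returns a barrier of 14.3 kcal/mol. The blind guess of 12.0 kcal/mol for the barrier lay 2.3 kcal/mol too low. The path was followed from one starting conformer.

Next, the bonds and the charges. GFN2-xTB gave charges and Wiberg bond orders. Between the two partners, the substrate has given up charge at the transition state, and the allyl bromide has taken up charge at the transition state.

For the pair O1 and C7, the computed distances are an O1-C7 distance of 1.43 Å at the path's end and an O1-C7 distance of 2.08 Å in the transition state. The guess of 2.05 Å for O1-C7 ended up 0.03 Å too short. The saddle point carries an O1-C7 bond order of 0.30, beside a C8-O1 bond order of 1.33.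

Then the bond to bromine, which has a C7-Br4 bond order of 0.46. Its lengths come out as a C7-Br4 distance of 1.98 Å in the path's first minimum and a C7-Br4 distance of 2.47 Å at the saddle point. The guess of 2.35 Å for C7-Br4 proved 0.12 Å too short. The potential was trained to match ωB97M-V/def2-TZVPD.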